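Look at the atoms that react in this drawing, and ask what sits on them and next to them: `[N-:1]=[N+:2]=[O:9].COc1cccc(C[C:3]#[CH:4])c1>>COc1cccc(C[c:3]2[o:9][n:2][n:1][cH:4]2)c1`. As drawn, from left to right, this step is a 1,3-dipolar cycloaddition of nitrous oxide to an alkyne. What do you see at the alkyne? C4 is its end carbon and carries one hydrogen. C3 carries a methylene group, and that methylene links it to a benzene ring with a methoxy group meta to the link. And the other molecule? Nitrous oxide is a chain of three atoms, N1, N2 and O9, with N2 in the middle. N1 bears the formal negative charge, N2 bears the formal positive one, and O9 is the end that meets C3. What stands on the right? You find one molecule, in which N1, N2, O9, C3 and C4 make a ring of five atoms, and the formal charges of the left side are gone. Which bonds are new? You count two: O9-C3 forms and N1-C4 forms. Which are gone? The triple bond between C3 and C4 is lost, and C3-C4 stands in the ring as a ring bond. O9-N2, drawn double on the left, drops to a single bond. A reaction energy is the difference between the separate, relaxed molecules of the two sides; electronic energies in the gas phase are used throughout; the geometries come from B3LYP-D3(BJ)/def2-SVP and stay the same at both levels. For this step the calculation gives a reaction energy of -46.8 kcal/mol at B3LYP-D3(BJ)/def2-SVP and of -41.7 kcal/mol at B3LYP-D3(BJ)/def2-TZVP: the reaction energy shifts by +5.1 kcal/mol. Within the class, over 56 counted steps, the shift has a median of +5.8 kcal/mol, eight of ten from +5.3 kcal/mol to +6.7 kcal/mol; this step is among those counted and lies under that span. On a further step of the class, add 5.8 kcal/mol to its reaction energy at B3LYP-D3(BJ)/def2-SVP to estimate the one at B3LYP-D3(BJ)/def2-TZVP, with a margin of 0.9 kcal/mol (how far the span above reaches from its median); it is the shift's spread that the margin measures: how near either level comes to the true value is another matter. For this step the rule yields -46.8 kcal/mol plus 5.8 kcal/mol, that is -41.0 kcal/mol; the calculation at B3LYP-D3(BJ)/def2-TZVP has -41.7 kcal/mol; the difference, 0.7 kcal/mol, is inside the margin; since the margin is the span's longer side, a step beyond the end nearer the median can still lie inside it.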